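`CCC[N+:5](=[CH2:9])[B-:8](F)(F)[CH2:4]/[CH:2]=[CH:6]/C`

Bonds to make and break: C6-C9 has to form and C4-B8 has to break, in `CCC[N+:5](=[CH2:9])[B-:8](F)(F)[CH2:4]/[CH:2]=[CH:6]/C>>CCC[N:5]([CH2:9][C@@H:6](C)[CH:2]=[CH2:4])[B:8](F)F`. The step drawn here, read from left to right, is a transfer of the allyl group from boron to the imine carbon within the adduct of an allylborane with an imine, over a ring of six, giving an aminoborane. The reactant is one molecule with a formal positive charge on N5 and a formal negative charge on B8. N5 bears a propyl group, is double-bonded to the methylene carbon C9 and singly bonded to B8. B8 also holds two fluorines and the methylene carbon C4. C4 is attached to C2, and C2 is double-bonded to C6, drawn trans, with a methyl group on C6. Careful with the ends of the allyl group: boron holds it at C4, and the carbon that reaches C9 is C6, the one with the methyl. N5-C9 drops to a single bond, C6-C2 drops to a single bond, and C2-C4 rises to a double bond. At the saddle point C9, N5, B8, C4, C2 and C6 make up the ring of six reacting atoms, a boat. In the neutral product, C6 is a stereocentre bearing hydrogen, methyl, C9 and a terminal vinyl group built from C2 and C4, and boron keeps its two fluorines and N5.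

Geometries from B3LYP-D3(BJ)/def2-SVP; on them electronic energies in the gas phase, barriers from the reactant at its lowest located minimum. +0.7 kcal/mol: by so much this step's barrier moves from M06-2X/def2-TZVP, 15.1 kcal/mol, to ωB97M-V/def2-TZVP, 15.8 kcal/mol. The moves of 192 steps computed alike in its class have the median +0.9 kcal/mol; eight of ten of those steps lie between +0.5 kcal/mol and +1.2 kcal/mol: this step lies inside that span. The class's median added to the barrier at M06-2X/def2-TZVP estimates the barrier at ωB97M-V/def2-TZVP for a next step computed alike, 0.4 kcal/mol being the allowance: no fewer than eight of ten counted steps lay within the allowance. The bare distance between this step's two barriers is 0.7 kcal/mol; with the median added the sum reads 16.0 kcal/mol and misses by 0.2 kcal/mol: within the allowance. This step belongs to the 192 steps counted.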